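Where on its path does the saddle point of the step `Brc1ccc([C:3]2=[CH:5][C@@H:8]3O[C@H:2]2[CH:7]=[CH:1]3)cc1>>Brc1ccc([C:3]#[CH:5])cc1.o1[cH:8][cH:1][cH:7][cH:2]1` lie, and where does that place the step among others of its class?

The bonds that have to break are C8-C5 and C2-C3, and no bond forms between atoms that were apart. What has to be made lies within links already present: C8-C1 rises to a double bond, C7-C2 rises to a double bond and C3-C5 rises to a triple bond, while C1-C7 drops to a single bond.

The reactant is `Brc1ccc(C2=C[C@H]3C=C[C@@H]2O3)cc1`, and the products are `C#Cc1ccc(Br)cc1` and `c1ccoc1`. As drawn, from left to right, this step is a retro-Diels-Alder loss of an alkyne from a 7-oxanorbornadiene to a furan.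

Read through its labels, the reactant is a bicycle with C2 and C8 as bridgeheads. Each bridgehead carries one hydrogen, and the ring oxygen joins the two. The six carbons C2, C3, C5, C8, C1 and C7 make up a six-membered ring, and the oxygen bridges it, which gives two five-membered rings that share the oxygen and both bridgeheads. One of these rings holds the C3-C5 double bond, the other the C1-C7 double bond.

The two ends of the C3-C5 double bond are unlike as drawn. C3 carries a phenyl ring, and C5 carries one hydrogen. The phenyl ring has its bromine on the carbon para to C3, so the bromine is bonded to no reacting atom. C2-C3 therefore joins a bridgehead to the carbon with the aryl group, and C8-C5 joins the other bridgehead to the carbon with the hydrogen. C1 and C7 each carry one hydrogen and no other group.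

In the products, the aryl group stays on C3 and the hydrogen stays on C5, so the alkyne is a terminal one with the bromophenyl group at its other end. The furan holds the oxygen, C8, C1, C7 and C2 in a five-membered ring, with the oxygen bonded to C8 and C2. Each of its four carbons carries one hydrogen, and it bears no substituent.

A bond's progress is the share made of its change in Wiberg bond order from end to end of the path; the energies, electronic, in the gas phase, at B3LYP-D3(BJ)/def2-SVP, count from the minimum at the reactant end of the path. This step's barrier is 35.2 kcal/mol and its reaction energy +6.1 kcal/mol. The saddle point has C8-C5 at 1.94 Å (bond order 0.52) and C2-C3 at 2.39 Å (bond order 0.28). 59%: so far, on the mean, the two breaking bonds have come at the saddle point; over 90 steps of the class, computed alike, the median is 60%, and the middle eight tenths run from 59% to 62%: this step lies at the lower edge of that span, within a point of its end. Halved at the median of their reaction energies, +11.2 kcal/mol, these steps show a median of 60% at the saddle points of the less uphill half and of 61% in the other half: within a point of each other: in this class the two halves do not part; this step is of the less uphill half. Beside two other classes computed alike, from the most downhill on, each with its median reaction energy and the median of how far the bonds have come at its saddle points: a 1,3-dipolar cycloaddition of an azomethine imine to an alkyne, 57 steps: -58.7 kcal/mol, 24%; a 6 pi electrocyclic ring closure, 174 steps: -22.7 kcal/mol, 40%; this step's class, 90 steps: +11.2 kcal/mol, 60%. On a next step of this step's class allow for 2 points to either side of the class's median: eight of ten or more of its steps lie within that.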